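The step is drawn as `Clc1ccccc1[C:7]#[N+:9][O-:3].C[C:5]#[C:2]C>>C[c:5]1[c:7](-c2ccccc2Cl)[n:9][o:3][c:2]1C`. C7 carries an aryl ring with a chlorine in the ortho position, and N9 sits between C7 and O3, with the formal positive charge on N9 and the formal negative charge on O3. The alkyne is symmetric as drawn, with one methyl group on C5 and one on C2. As drawn, from left to right, this step is a 1,3-dipolar cycloaddition of a nitrile oxide to an alkyne. C7-C5 and O3-C2 form in the same step, and C7, N9, O3, C2 and C5 close a ring of five atoms.

The forecaster reasoned that the stiff linear alkyne would have to bend on the way to the transition state. Conjugation with the aryl ring was thought to stabilise the dipole. The forecaster thought that the ortho chlorine and the alkyne methyl groups would push the barrier upward. The forecaster expected a strongly exothermic step. It reasoned that two pi bonds would be traded for two sigma bonds and that the high-energy dipole would be consumed. The new ring should also bring aromatic stabilisation.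

Here the level is ωB97M-V/def2-TZVP//B3LYP-D3(BJ)/def2-SVP in the gas phase, energies are told in electronic energy and a barrier is measured from the separated molecules, save where something else is named. The calculation gives a 16.5 kcal/mol barrier at ωB97M-V/def2-TZVP//B3LYP-D3(BJ)/def2-SVP in the gas phase, in electronic energy, above the separated molecules. The blind forecast of 14.5 kcal/mol for the barrier in electronic energy above the separated molecules at ωB97M-V/def2-TZVP//B3LYP-D3(BJ)/def2-SVP in the gas phase turned out 2.0 kcal/mol too low, which counts as a hit.

Vibrations enter next, and the saddle point stands at a 17.4 kcal/mol barrier at ωB97M-V/def2-TZVP//B3LYP-D3(BJ)/def2-SVP in the gas phase, in electronic energy with zero-point energy, above the separated molecules. Enthalpy brings a 16.8 kcal/mol barrier at ωB97M-V/def2-TZVP//B3LYP-D3(BJ)/def2-SVP in the gas phase, in enthalpy, above the separated molecules. The step to free energy yields a 30.3 kcal/mol barrier at ωB97M-V/def2-TZVP//B3LYP-D3(BJ)/def2-SVP in the gas phase, in free energy (harmonic, 1 atm), above the separated molecules. Treating the low modes separately leads to a 30.1 kcal/mol barrier at ωB97M-V/def2-TZVP//B3LYP-D3(BJ)/def2-SVP in the gas phase, in free energy (low modes after Grimme, 1 atm), above the separated molecules. The standard state of a free energy is the reference concentration at which every species is counted, and for dissolved molecules that is a fixed number of moles per litre instead of a fixed gas pressure. On that footing the harmonic treatment yields a 28.4 kcal/mol barrier at ωB97M-V/def2-TZVP//B3LYP-D3(BJ)/def2-SVP in the gas phase, in free energy (harmonic, 1 M), above the separated molecules. The low-mode treatment on the same footing yields a 28.2 kcal/mol barrier at ωB97M-V/def2-TZVP//B3LYP-D3(BJ)/def2-SVP in the gas phase, in free energy (low modes after Grimme, 1 M), above the separated molecules.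

The functional and basis set can change while the structures stay. Keeping the structures of the saddle point and of the minima on both sides as B3LYP-D3(BJ)/def2-SVP gave them, the barrier in electronic energy above the separated molecules in the gas phase is 12.3 kcal/mol at B3LYP-D3(BJ)/def2-SVP, 20.1 kcal/mol at M06-2X/def2-TZVP, 13.1 kcal/mol at PBE0-D3(BJ)/def2-SVP, 15.4 kcal/mol at PBE0-D3(BJ)/def2-TZVP and 16.5 kcal/mol at ωB97M-V/def2-TZVP. Taken one at a time, set against B3LYP-D3(BJ)/def2-SVP, PBE0-D3(BJ)/def2-SVP//B3LYP-D3(BJ)/def2-SVP moves the barrier, counted from the separated molecules, by 0.8 kcal/mol: the two values count as about the same; both barriers are in electronic energy in the gas phase. Next, set against B3LYP-D3(BJ)/def2-SVP, PBE0-D3(BJ)/def2-TZVP//B3LYP-D3(BJ)/def2-SVP raises the barrier, counted from the separated molecules, by 3.1 kcal/mol; both barriers are in electronic energy in the gas phase. Finally, set against B3LYP-D3(BJ)/def2-SVP, M06-2X/def2-TZVP//B3LYP-D3(BJ)/def2-SVP raises the barrier, counted from the separated molecules, by 7.8 kcal/mol; both barriers are in electronic energy in the gas phase.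

The step leads to the five-membered ring of the product. The path has a -70.2 kcal/mol reaction energy at B3LYP-D3(BJ)/def2-SVP in the gas phase, in electronic energy, between the minima at the two ends of the path. It also has a -77.2 kcal/mol reaction energy at ωB97M-V/def2-TZVP//B3LYP-D3(BJ)/def2-SVP in the gas phase, in electronic energy, between the minima at the two ends of the path. The separate molecules give a -82.6 kcal/mol reaction energy at ωB97M-V/def2-TZVP//B3LYP-D3(BJ)/def2-SVP in the gas phase, in electronic energy, between the separate, relaxed molecules of the two sides. The blind forecast of -72.0 kcal/mol for the reaction energy in electronic energy between the separate, relaxed molecules of the two sides at ωB97M-V/def2-TZVP//B3LYP-D3(BJ)/def2-SVP in the gas phase turned out 10.6 kcal/mol too high.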